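Look at what sits around the reacting atoms in `c1cc([C:7]2=[CH:5][C:1](=[O:6])[C:10](=[O:8])[O:2]2)co1>>c1cc([C:7]([CH:5]=[C:1]=[O:6])=[O:2])co1.[C-:10]#[O+:8]`. On the left you see a ring of five atoms. C7 bears a furan ring and is double-bonded to C5, which carries one hydrogen. C1 and C10 are neighbouring carbonyl carbons, with O6 on C1 and O8 on C10, and O2 links C10 back to C7. On the right, C10 and O8 stand apart as carbon monoxide.

As drawn, from left to right, this step is a loss of carbon monoxide from a furan-2,3-dione to an alpha-oxoketene.

Which bonds must change? O2-C10 breaks and C10-C1 breaks. O2-C7 rises to a double bond. C1-C5 rises to a double bond. C5-C7 drops to a single bond.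

What should you expect from the structures alone? The forecaster reasoned that both bonds must stretch before the triple bond of carbon monoxide can form. The forecaster thought that the mutual repulsion of the two carbonyl carbons should ease the break of C10-C1. The stretching was expected to outweigh that help. And the whole step? The forecaster judged the ketene to be no low-energy group. The forecaster expected the step to be uphill in electronic energy.

Now to the numbers: energies are given in electronic energy at ωB97M-V/def2-TZVP//B3LYP-D3(BJ)/def2-SVP in the gas phase, unless something else is named, and a barrier is counted from the reactant at its lowest located minimum. How high is the barrier, then? The calculation gives a barrier of 27.8 kcal/mol in electronic energy above the reactant at its lowest located minimum at ωB97M-V/def2-TZVP//B3LYP-D3(BJ)/def2-SVP in the gas phase. The blind forecast of 33.0 kcal/mol for the barrier in electronic energy above the reactant at its lowest located minimum at ωB97M-V/def2-TZVP//B3LYP-D3(BJ)/def2-SVP in the gas phase lies 5.2 kcal/mol over the calculated value.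

How many numbers can you call the barrier? Several. With zero-point energy you have a barrier of 25.1 kcal/mol in electronic energy with zero-point energy above the reactant at its lowest located minimum at ωB97M-V/def2-TZVP//B3LYP-D3(BJ)/def2-SVP in the gas phase. Next comes enthalpy, with a barrier of 25.8 kcal/mol in enthalpy above the reactant at its lowest located minimum at ωB97M-V/def2-TZVP//B3LYP-D3(BJ)/def2-SVP in the gas phase. Harmonic free energy gives a barrier of 24.0 kcal/mol in free energy (harmonic, 1 atm) above the reactant at its lowest located minimum at ωB97M-V/def2-TZVP//B3LYP-D3(BJ)/def2-SVP in the gas phase.

What about soft vibrations? The treatment of low modes after Grimme places each vibration's entropy between that of a harmonic oscillator and that of a free rotor, the softer the vibration the closer to the rotor, while zero-point energy and enthalpy stay harmonic. With that treatment you find a barrier of 24.3 kcal/mol in free energy (low modes after Grimme, 1 atm) above the reactant at its lowest located minimum at ωB97M-V/def2-TZVP//B3LYP-D3(BJ)/def2-SVP in the gas phase. Change the standard state as well and you have a barrier of 24.3 kcal/mol in free energy (low modes after Grimme, 1 M) above the reactant at its lowest located minimum at ωB97M-V/def2-TZVP//B3LYP-D3(BJ)/def2-SVP in the gas phase.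

What happens if you keep the geometries and change the level? On the geometries optimised at B3LYP-D3(BJ)/def2-SVP, the saddle point's and those of the minima on both sides, the barrier in electronic energy above the reactant at its lowest located minimum in the gas phase comes to 28.2 kcal/mol at B3LYP-D3(BJ)/def2-SVP, 27.4 kcal/mol at B3LYP/6-31G(d), 29.1 kcal/mol at M06-2X/def2-TZVP, 28.9 kcal/mol at ωB97X-D/6-311+G(d,p) and 27.8 kcal/mol at ωB97M-V/def2-TZVP.

Last come the continuum solvents. Going from the gas phase to the SMD (solvation model based on density) continuum model of toluene at B3LYP-D3(BJ)/def2-SVP, in electronic energy, raises the barrier, counted from the reactant at its lowest located minimum, by 3.0 kcal/mol. Then going from the gas phase to the SMD (solvation model based on density) continuum model of acetonitrile at B3LYP-D3(BJ)/def2-SVP, in electronic energy, raises the barrier, counted from the reactant at its lowest located minimum, by 4.7 kcal/mol.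

And where does the step lead? The path ends with a reaction energy of 12.8 kcal/mol in electronic energy between the minima at the two ends of the path at ωB97M-V/def2-TZVP//B3LYP-D3(BJ)/def2-SVP in the gas phase. The separated products give a reaction energy of 14.6 kcal/mol in electronic energy between the separate, relaxed molecules of the two sides at ωB97M-V/def2-TZVP//B3LYP-D3(BJ)/def2-SVP in the gas phase. The blind forecast of 8.0 kcal/mol for the reaction energy in electronic energy between the separate, relaxed molecules of the two sides at ωB97M-V/def2-TZVP//B3LYP-D3(BJ)/def2-SVP in the gas phase lies 6.6 kcal/mol under the calculated value.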